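In `C/C=C(Cl)/[CH:2]=[CH:6]\[CH:9]=[CH:1]/[CH3:8]>>C/C=C(\Cl)[CH2:2]/[CH:6]=[CH:9]\[CH:1]=[CH2:8]`, C8 is the carbon of a methyl group at one end of an unsaturated chain, and H8 is one of its three hydrogens. C2 stands at the other end of that chain. It bears one hydrogen and is joined to an alkene carbon that carries chlorine. Between C8 and C2 lie C1, C9 and C6.

What must change? H8 leaves C8 and lands on C2, so H8-C8 breaks and the new bond H8-C2 forms. C1-C9 drops to a single bond, and C6-C2 does too. C8-C1 rises to a double bond, and so does C9-C6. The step drawn here, read from left to right, is a [1,5]-sigmatropic hydrogen shift.

What should this step cost? The forecaster reasoned that H8 must bridge the two ends of a cis-diene through a cyclic transition state. The forming bond should only partly make up for the carbon-hydrogen bond being lost. The vinyl-type group on C2 should help a little.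

And where should the product lie? The forecaster reasoned that the reactant enjoys three double bonds conjugated in a row. The product was thought to trade this for an isolated chloroalkene and a diene ending in a methylene at C8. Losing that conjugation should cost energy, and turning an internal double bond into a terminal one should cost more. Relief around the chlorine-bearing alkene should offset part of this. The step should end mildly uphill.

How high is the climb to the saddle point? Barriers are counted from the reactant at its lowest located minimum; unless something else is named they are given in electronic energy, in the gas phase, at ωB97M-V/def2-TZVP//B3LYP-D3(BJ)/def2-SVP. The calculation arrives at a barrier in electronic energy above the reactant at its lowest located minimum at ωB97M-V/def2-TZVP//B3LYP-D3(BJ)/def2-SVP in the gas phase that comes to 39.6 kcal/mol. The blind forecast of 35.0 kcal/mol for the barrier in electronic energy above the reactant at its lowest located minimum at ωB97M-V/def2-TZVP//B3LYP-D3(BJ)/def2-SVP in the gas phase came out 4.6 kcal/mol too low.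

What do other levels make of the same geometries? The barrier in electronic energy above the reactant at its lowest located minimum in the gas phase, always with the saddle point and the minima on both sides as optimised at B3LYP-D3(BJ)/def2-SVP, comes to 37.2 kcal/mol at B3LYP-D3(BJ)/def2-SVP, 39.1 kcal/mol at B3LYP-D3(BJ)/6-31G(d), 38.8 kcal/mol at B3LYP-D3(BJ)/def2-TZVP, 38.6 kcal/mol at ωB97X-D/def2-SVP and 39.6 kcal/mol at ωB97M-V/def2-TZVP. Each can be set against the level of the geometry itself. One change of basis set comes up first: in electronic energy in the gas phase, the change from B3LYP-D3(BJ)/def2-SVP to B3LYP-D3(BJ)/6-31G(d)//B3LYP-D3(BJ)/def2-SVP raises the barrier, counted from the reactant at its lowest located minimum, by 1.9 kcal/mol. A second basis set on the same functional is next: in electronic energy in the gas phase, the change from B3LYP-D3(BJ)/def2-SVP to B3LYP-D3(BJ)/def2-TZVP//B3LYP-D3(BJ)/def2-SVP raises the barrier, counted from the reactant at its lowest located minimum, by 1.6 kcal/mol. A change of functional on the original basis set remains: in electronic energy in the gas phase, the change from B3LYP-D3(BJ)/def2-SVP to ωB97X-D/def2-SVP//B3LYP-D3(BJ)/def2-SVP raises the barrier, counted from the reactant at its lowest located minimum, by 1.4 kcal/mol.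

What does a continuum solvent do? Two media enter, each with two models. Going from the gas phase to a conductor-like polarizable continuum model of acetonitrile at B3LYP-D3(BJ)/def2-SVP, in electronic energy, moves the barrier, counted from the reactant at its lowest located minimum, by 0.6 kcal/mol, which counts as about the same. The other model of that medium comes next: going from the gas phase to the SMD (solvation model based on density) continuum model of acetonitrile at B3LYP-D3(BJ)/def2-SVP, in electronic energy, moves the barrier, counted from the reactant at its lowest located minimum, by 0.8 kcal/mol, which counts as about the same. Then the second medium: going from the gas phase to a conductor-like polarizable continuum model of toluene at B3LYP-D3(BJ)/def2-SVP, in electronic energy, moves the barrier, counted from the reactant at its lowest located minimum, by 0.3 kcal/mol, which counts as about the same. Its other model completes the set: going from the gas phase to the SMD (solvation model based on density) continuum model of toluene at B3LYP-D3(BJ)/def2-SVP, in electronic energy, moves the barrier, counted from the reactant at its lowest located minimum, by 0.5 kcal/mol, which counts as about the same.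

Where does the step lead? The path ends with a 1.8 kcal/mol reaction energy in electronic energy between the minima at the two ends of the path at ωB97M-V/def2-TZVP//B3LYP-D3(BJ)/def2-SVP in the gas phase. The calculation adds a 3.5 kcal/mol reaction energy in electronic energy between the minima at the two ends of the path at B3LYP-D3(BJ)/def2-SVP in the gas phase. It also yields a 2.0 kcal/mol reaction energy in electronic energy between the separate, relaxed molecules of the two sides at ωB97M-V/def2-TZVP//B3LYP-D3(BJ)/def2-SVP in the gas phase. The blind forecast of 5.0 kcal/mol for the reaction energy in electronic energy between the separate, relaxed molecules of the two sides at ωB97M-V/def2-TZVP//B3LYP-D3(BJ)/def2-SVP in the gas phase came out 3.0 kcal/mol too high.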